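`Clc1cccc([C:10]#[N+:5][CH-:4][C:1]2=[C:9]([CH3:7])CCC2)c1`

Which bonds change in this step, and what sits at the atoms that take part?

H7-C7 has to break and H7-C10 has to form in `Clc1cccc([C:10]#[N+:5][CH-:4][C:1]2=[C:9]([CH3:7])CCC2)c1>>Clc1cccc(/[CH:10]=[N:5]/[CH:4]=[C:1]2/CCC[C:9]2=[CH2:7])c1`.

As drawn, from left to right, this step is a [1,6] shift of hydrogen from a methyl group, cis to the dipole on the far carbon of the vinyl group, to the nitrile carbon of a C-vinyl nitrile ylide, giving a 2-azatriene.

Take the reactant atom by atom. C10 is the nitrile carbon: it carries a phenyl ring with a chlorine meta to it and a triple bond to N5, and N5 bears the formal plus charge. N5 is also bonded to C4, a carbon with one hydrogen and the formal minus charge. C4 is attached to C1, and C1 is joined by a double bond to C9 inside a five-membered carbocycle. C9 carries the methyl carbon C7, and H7 is one of the three hydrogens on C7.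

The atoms that link the two ends of the shift form a chain of six: C7, C9, C1, C4, N5, C10. H7 passes from C7 to C10, which then bears the former H7, the chlorinated phenyl ring and a double bond to N5. The product is drawn with formal charges on neither N5 nor C4. C7 becomes a methylene end with two hydrogens, as C7-C9 rises to a double bond. C1-C4 rises to a double bond as well, and C4 keeps its place between C1 and N5 in the new chain of alternating bonds. C9-C1 drops to a single bond.

One level serves throughout, B3LYP-D3(BJ)/def2-SVP, and the energies are electronic; no structure was relaxed in a solvent model: each such model acts on the gas-phase geometries as they are; a barrier is counted from the reactant at its lowest located minimum.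

In a conductor-like polarizable continuum model of acetonitrile this step's barrier is 15.4 kcal/mol; in the SMD (solvation model based on density) continuum model of acetonitrile it is 16.0 kcal/mol, and the shift is +0.6 kcal/mol.

Among the steps counted for the class, 166 in all, the same change of model shifts the barrier by +0.6 kcal/mol in the median, and by +0.5 kcal/mol to +0.8 kcal/mol in eight of ten; this step belongs to those counted and lies within that span.

With a further step of the class in view, the class's rule gives that step's barrier in the SMD model of acetonitrile as the one in the conductor-like model of acetonitrile plus 0.6 kcal/mol; the margin on that is 0.2 kcal/mol, the span's greatest distance from the median; that margin is on the change of model alone.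

For the step at hand, 15.4 kcal/mol plus 0.6 kcal/mol gives 16.0 kcal/mol, the very value computed in the SMD model of acetonitrile, to the tenth; had nothing been added, 0.6 kcal/mol would lie between the two.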